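Look at which groups sit on the reacting atoms and next to them in the reaction as drawn: `CS[C:5]1=[CH:4][C@H:11]2[C:10](Cl)=[CH:6][C@@H:1]1[C:7](=O)[O:8]2>>O=[C:7]=[O:8].CS[c:5]1[cH:1][cH:6][c:10](Cl)[cH:11][cH:4]1`. As drawn, from left to right, this step is a retro-Diels-Alder loss of carbon dioxide from the bicyclic adduct of a 2-pyrone and an alkyne. What stands on the left? It is `CS[C:5]1=[CH:4][C@@H:11]2[O:8][C:7](=O)[C@H:1]1[CH:6]=[C:10]2Cl`, with a carbon ring of six atoms: C1, C5, C4, C11, C10 and C6. An ester bridge spans that ring, with the carbonyl carbon C7 on C1 and the oxygen O8 on C11. What sits at C1 and C11? Each carries one hydrogen. C1 has C5 as a neighbour, and C5 bears the methylthio group; C11 has C10 as a neighbour, and C10 bears the chlorine. What stands on the right? You get two molecules: `O=[C:7]=[O:8]`, carbon dioxide, built from C7, O8 and the carbonyl oxygen, and `CS[c:5]1[cH:1][cH:6][c:10](Cl)[cH:11][cH:4]1`, a benzene ring with the chlorine and the methylthio group para to each other. Which bonds are gone? C1-C7 and C11-O8 break. Between atoms that were apart, no new bond forms. O8-C7 rises to a double bond. C1-C6, C1-C5, C10-C11 and C11-C4, single on the left, gain double-bond character in the benzene ring. C5-C4 and C6-C10, double on the left, end as ring bonds of that benzene ring. Reaction energies are differences between the separate, relaxed molecules of the two sides; the geometries come from B3LYP-D3(BJ)/def2-SVP and stay the same at both levels; the energies are electronic, in the gas phase. From B3LYP/def2-SVP to B3LYP-D3(BJ)/def2-SVP this step's reaction energy goes from -53.6 kcal/mol to -47.9 kcal/mol; that is a shift of +5.7 kcal/mol. Within the class, over 367 counted steps, the shift has a median of +5.7 kcal/mol, eight of ten from +5.4 kcal/mol to +6.4 kcal/mol; among those counted, this step lies inside that span. For a further step in this class, the reaction energy at B3LYP-D3(BJ)/def2-SVP is estimated as the one at B3LYP/def2-SVP plus 5.7 kcal/mol, give or take 0.7 kcal/mol, as far as that span reaches from the median; the margin tells how well the one level can stand in for the other in this class, not how accurate either is. On this step -53.6 kcal/mol plus 5.7 kcal/mol gives -47.9 kcal/mol, which is the value computed at B3LYP-D3(BJ)/def2-SVP to the tenth.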